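`CO[C:7]1=[C:2](OC)[C@H:1](O[Si](C)(C)C)[C:5]1=O`

The molecule under discussion is a four-membered ring that carries a carbonyl group, two methoxy groups and a trimethylsiloxy group. The carbonyl carbon is C5, and its ring neighbours are C1 and C7. C7 and C2 each bear a methoxy group and share the ring double bond. C1 is the one saturated ring atom, and it bears the trimethylsiloxy group and a hydrogen. The reaction as drawn is `CO[C:7]1=[C:2](OC)[C@H:1](O[Si](C)(C)C)[C:5]1=O>>CO[C:7](/[C:2](OC)=[CH:1]\O[Si](C)(C)C)=[C:5]=O`.

The step drawn here, read from left to right, is an electrocyclic ring opening of a cyclobutenone to a vinylketene.

Reading the two sides against each other, C5-C1 breaks, C7-C2 drops to a single bond, and C5-C7 and C2-C1 each rise to a double bond. The methoxy groups stay on C7 and C2. In the drawing on the right, the oxygen on C1 and the atom C7 stand on the same side of the C2-C1 double bond.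

From these structures one would expect a single event. The forecaster reasoned that the electrons reorganise in one movement, so the path should run smoothly in one stage. For the height of the barrier, the forecaster judged the trimethylsiloxy group on C1 to be a strong donor. It reasoned that this oxygen had rotated inward toward C7. Inward rotation of a good donor was thought to be disfavoured, since its lone pair would be pushed into the filled breaking orbital. The forecaster concluded that this penalty should lift the barrier above that of an unsubstituted cyclobutenone. The forecaster pictured a central transition state, with C5-C1 stretched and the ketene and enol ether geometries partly formed.

Turning to the calculation, unless something else is named, an energy here is an electronic energy at B3LYP-D3(BJ)/def2-SVP in the gas phase, and a barrier is counted from the minimum at the reactant end of the path. Throughout, charges are IAO charges and bond orders are Wiberg bond orders in the IAO basis. The bond to follow along the path is C5-C1.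

Looking at C5-C1, 4% into the stretch of the path in which the bonds change, the electronic energy at B3LYP-D3(BJ)/def2-SVP in the gas phase stands at 19.5 kcal/mol above the minimum at the reactant end of the path; C5-C1 is 1.65 Å long (bond order 0.82).

Where does the transition state lie? The transition state lies at 56% of the stretch of the path in which the bonds change. The blind forecast that the transition state would be central does not hold: judged by how far the bond change has come at the transition state, 64% (under 40% early, over 60% late), the transition state is late; the per cent of the stretch says where it lies on the way, which is another measure. Again at C5-C1, 56% into the stretch of the path in which the bonds change, the electronic energy at B3LYP-D3(BJ)/def2-SVP in the gas phase stands at 35.1 kcal/mol above the minimum at the reactant end of the path; C5-C1 is 2.20 Å long (bond order 0.36).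

The point at 56% of that stretch is not the path's end: its energy stands 20.7 kcal/mol above the minimum at the product end of the path. Over the step as a whole, the calculation arrives at a reaction energy of 14.4 kcal/mol in electronic energy between the minima at the two ends of the path at B3LYP-D3(BJ)/def2-SVP in the gas phase. The blind forecast that the path would run in one stage holds: along the path the bonds change in one stage.

How high is the barrier of this step? The calculation places it at a barrier of 39.5 kcal/mol in electronic energy above the minimum at the reactant end of the path at ωB97M-V/def2-TZVP//B3LYP-D3(BJ)/def2-SVP in the gas phase, beside a barrier of 35.1 kcal/mol in electronic energy above the minimum at the reactant end of the path at B3LYP-D3(BJ)/def2-SVP in the gas phase. The blind forecast of 31.0 kcal/mol for the barrier in electronic energy above the minimum at the reactant end of the path at B3LYP-D3(BJ)/def2-SVP in the gas phase was 4.1 kcal/mol too low.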